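How high is the barrier to swinging the quinoline past the fused rings in this compound? Here is the drawing.

`s1c2n(cc1)[c:3]([c:8](-[c:5]1[cH:2]c3c(n[c:9]1[Cl:1])cccc3)[n:4]2)[NH:7]C(C)(C)C`

A fused imidazole-thiazole system and a quinoline are joined by the single bond C8-C5, and that bond is the moving part. The neural network potential OrbMol v2 yielded both geometries and energies. Around C8-C5, C3 bears a nitrogen substituent, N4 is bare, C9 bears a chlorine and C2 bears a hydrogen. The step is the passage of two linked aromatic rings through one plane. Going through the plane brings C3 past C2 and N4 past C9.

The forecaster looked at the neighbours on each side of the bond. In this passage the forecaster saw the amino group pressing against H2 while the ring nitrogen N4 met the electron-rich chlorine, and judged that the outward splay of the ring eased both contacts without removing their cost, with the conjugation gained across the bond repaying only part of it. The opposite flat form pushed N7 against chlorine and looked like the harder passage, though N7 could soften it by pointing its hydrogen at chlorine, keeping the tert-butyl group away, and pyramidalizing while the bonds at C8 and C5 bent outward. That reasoning led the forecaster to a moderate barrier rather than a locked axis. The forecaster also took the minimum to be clearly twisted, since chlorine and the amino group both resisted coplanarity while some conjugation survived. A weak contact between the amino hydrogen and chlorine or the quinoline face seemed likely to help set the angle.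

Here is what the calculation returned. The zero is the starting form, with gas-phase electronic energy. The calculation returns a barrier of 10.5 kcal/mol. The barrier belongs to a single initial conformer. The second minimum sits 3.5 kcal/mol above the first. That leaves a return barrier of 7.0 kcal/mol. The forecast of 7.0 kcal/mol for the barrier lay 3.5 kcal/mol too low.

The geometry along the path comes next. The angle between the two ring planes is about 50° at the start, 11° at the transition state and about 60° at the end. The guess for the twist at the start, 52°, lay about 2° too wide. At the transition state the torsion C3-C8-C5-C9 comes to 168°. At the saddle point, where C3 meets C2, N7···H2 is down to 2.25 Å. On the edge where N4 faces C9, the closest contact at the transition state is N4···Cl1 at 2.90 Å. The potential approximates ωB97M-V in def2-TZVPD. C8-C5 reads 1.48 Å at the saddle point, against 1.47 Å at the start and 1.47 Å at the end. The angle C8-C5-C9 reads 125° at the transition state, against 125° at the start and 123° at the end. A second flat form, C3 beside C9, was left out.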